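`C/[N:2]=[CH:5]/[C:8](F)=[CH:1]\[O:7][SiH:4](C)C`

The bond to be made is N2-Si4 and the bond to be broken is O7-Si4 in the reaction `C/[N:2]=[CH:5]/[C:8](F)=[CH:1]\[O:7][SiH:4](C)C>>C[N:2](/[CH:5]=[C:8](/F)[CH:1]=[O:7])[SiH:4](C)C`. As drawn, from left to right, this step is a 1,5-shift of a silyl group from oxygen to nitrogen. The reactant is an open chain, and neither molecule contains a ring. At one end of the chain, N2 carries a methyl group and is double-bonded to C5, which bears one hydrogen and is joined by a single bond to C8. C8 bears a fluorine atom and is double-bonded to C1. C1 bears one hydrogen and is singly bonded to O7, and O7 carries the silyl group, whose Si4 has one hydrogen and two methyl groups. In the product, N2 is bonded to Si4, and O7 bears no silicon and belongs to an aldehyde group at C1. N2-C5 drops to a single bond and C5-C8 rises to a double bond. C8-C1 drops to a single bond and C1-O7 rises to a double bond. Geometries from B3LYP-D3(BJ)/def2-SVP; on them electronic energies in the gas phase, barriers from the reactant at its lowest located minimum. The barrier of this step: 6.1 kcal/mol at B3LYP-D3(BJ)/def2-SVP; 7.6 kcal/mol at B3LYP-D3(BJ)/def2-TZVP; the move, +1.5 kcal/mol. Computed alike, 38 steps of its class show a median move of +1.2 kcal/mol; the middle eight tenths reach from +0.8 kcal/mol to +2.8 kcal/mol: this step lies inside that span. The allowance is larger than the size of the class's median move, +1.2 kcal/mol, and carries more weight; take what B3LYP-D3(BJ)/def2-SVP gives for the barrier of a next step computed alike, add the class's median, and the result estimates the B3LYP-D3(BJ)/def2-TZVP barrier within an allowance of 1.6 kcal/mol: in eight of ten cases or more a counted step stayed within the allowance. The bare distance between this step's two barriers is 1.5 kcal/mol; after the median is added the sum, 7.3 kcal/mol, stands 0.3 kcal/mol away, within the allowance. This step is one of the 38 steps counted.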